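`[H]/N=[C:2](\N)[O:8][CH:9]=[C:3](C)C`

The ring of reacting atoms at the saddle point of this step has four members, C2, O8, C9 and C3, and the reaction as drawn is `[H]/N=[C:2](\N)[O:8][CH:9]=[C:3](C)C>>[H]/N=[C:2](\N)[C:3](C)(C)[CH:9]=[O:8]`. In this step, as in every member of its class, a carbon-carbon bond forms, a carbon-oxygen bond breaks, a carbon-oxygen single bond becomes a double bond and a carbon-carbon double bond becomes a single bond; the members are steps that start from one molecule, all from a public data set and recomputed here. The class takes in which changing bonds share an atom and leaves out all else in a structure; in size the members go up to 10 non-hydrogen atoms. Reactant and product are isomers: no atom enters or leaves. The reactant is an open chain with no ring as drawn. C2 carries a doubly bonded nitrogen, which bears one hydrogen, and a singly bonded amino group, and its remaining bond goes to O8. O8 links C2 to C9. C9 bears one hydrogen and is doubly bonded to C3, and C3 bears two methyl groups. Across these atoms, C2-C3 forms and C2-O8 breaks. C9-O8 rises to a double bond, and C3-C9 drops to a single bond. The product is an open chain as well. C3 now has four carbon neighbours: C2, C9 and the two methyl carbons. C9 is now an aldehyde carbon, with O8 as its doubly bonded oxygen. C2 now bears C3 in place of O8 and is the carbon of an amidine group. The two barriers told here count from the minimum at the reactant end of the path; in this class one molecule passes through the saddle point; all at B3LYP-D3(BJ)/def2-SVP, geometries and harmonic frequencies too, as an ideal gas at 298.15 K and 1 atm. To the electronic barrier are added the changes in zero-point energy and thermal enthalpy and the entropy term, which is minus the temperature times the change in entropy. The electronic barrier of this step, 73.5 kcal/mol, becomes 71.7 kcal/mol in free energy: the correction amounts to -1.8 kcal/mol. 79 steps of the class are counted: their median correction is -1.8 kcal/mol, and four of five run from -3.5 kcal/mol to -0.3 kcal/mol; this step's correction lies inside that range. On a further step of the class take 1.8 kcal/mol off the electronic barrier and keep a margin of 1.7 kcal/mol: that held in at least four of five counted steps. Checked on this step itself: 71.7 kcal/mol from the rule, 71.7 kcal/mol from the calculation, a distance of 0.0 kcal/mol, inside the margin.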